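The forecaster's first thought on seeing `CO[c:5]1[cH:9][cH:1]o[cH:6]1.C/[N:3]=[CH:2]/C1OCCO1>>CO[C:5]1=[CH:9][C@H:1]2O[C@@H:6]1[C@@H:2](C1OCCO1)[N:3]2C` was that the five-membered ring would enter this step reluctantly. As drawn, from left to right, this step is a hetero-Diels-Alder reaction of a diene with a heterodienophile. Partner A is `CO[c:5]1[cH:9][cH:1]o[cH:6]1`, which bears C1, C5, C6 and C9, and partner B is `C/[N:3]=[CH:2]/C1OCCO1`, which bears C2 and N3.

What can be read off the drawing alone? C6-C2 and C1-N3 are the two bonds that form, and the ring oxygen ends as a bridge between C1 and C6. C2-N3, C6-C5 and C9-C1 drop to single bonds, and C5-C9 rises to a double bond. The methoxy group stands on C5, next to C6, and the nitrogen N3 carries a methyl group.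

What has to be settled beyond the drawing is how close the atoms must come, where the saddle point lies and how high it stands. The forecaster reasoned that the oxygen of the methoxy group would push electron density onto C6. It expected C2 to be the electrophilic end of the carbon-nitrogen double bond. Pairing C6 with C2 should give C6-C2 the shorter distance of the two, and C1-N3 was expected to stay longer. The forecaster argued that the ring would have to give up its special stabilization. It judged that partner B would have no acyl group or acid to activate it. The methoxy group was thought to help only in part. The forecaster concluded that the barrier would stand above that of an ordinary activated diene. It reasoned that much of the ring's stabilization would have to go before the new bonds gained strength, so the transition state should lie near the middle of the path.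

Now the calculation. Is there a saddle point to speak of? The optimised structure has a single imaginary frequency of 504i cm-1, and its reacting atoms form a ring of six atoms, in the endo arrangement.

How close have C6 and C2 come? The structure places C6-C2 at 1.95 Å at the transition state. The forecast of 2.15 Å for C6-C2 came out 0.20 Å too long. And the other pair of atoms, C1 and N3? The same structure has C1-N3 at 2.17 Å. The forecast of 2.35 Å for C1-N3 came out 0.18 Å too long. For scale, the path ends with C6-C2 at 1.57 Å at the product end of the path and C1-N3 at 1.49 Å.

How much bond stands at those distances at the saddle point? Here charges are IAO charges and bond orders are Wiberg bond orders in the IAO basis. The structure carries C6-C2 with a bond order of 0.53 at the transition state and C1-N3 with a bond order of 0.36. Within the five-membered ring stand C5-C9 with a bond order of 1.46, C6-C5 with a bond order of 1.17 and C9-C1 with a bond order of 1.31. In partner B stands C2-N3 with a bond order of 1.39. Measured against the whole path, C6-C2 has made 56% of its change in bond order, and C1-N3 has made 37% of its change in bond order. The two forming bonds have made 47% of their change in bond order on average, with a synchronicity of 0.80 at the transition state. As for the position of the saddle point, the blind forecast that the transition state would be central holds: the saddle point is central. The path has a single stage.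

Has charge crossed between the partners by then? Partner A has given up 0.22 e of charge at the transition state, and partner B has taken up 0.22 e of charge at the transition state.

Only the energies remain. What follows is electronic energy with zero-point energy at B3LYP-D3(BJ)/def2-SVP in the gas phase, with each barrier counted from the separated molecules, wherever nothing else is named. Which pairing of frontier orbitals lies closer? The gap from the HOMO of partner B to the LUMO of partner A, 7.0 eV, is larger than the gap from the HOMO of partner A to the LUMO of partner B, 5.3 eV. The step as a whole carries a -6.1 kcal/mol reaction energy between the separate, relaxed molecules of the two sides, in electronic energy with zero-point energy at B3LYP-D3(BJ)/def2-SVP in the gas phase. What does reaching the saddle point cost each molecule? Partner A demands 25.2 kcal/mol of electronic energy to distort partner A into its transition-state shape at B3LYP-D3(BJ)/def2-SVP in the gas phase. Partner B demands 18.7 kcal/mol of electronic energy to distort partner B into its transition-state shape at B3LYP-D3(BJ)/def2-SVP in the gas phase. Against these stands an electronic interaction energy of -27.4 kcal/mol between the two distorted partners at the transition state at B3LYP-D3(BJ)/def2-SVP in the gas phase. The 25.2 kcal/mol of electronic energy to distort partner A, the 18.7 kcal/mol of electronic energy to distort partner B and the electronic interaction energy of -27.4 kcal/mol between them add up to the barrier of 16.5 kcal/mol in electronic energy above the separated molecules at B3LYP-D3(BJ)/def2-SVP in the gas phase. The remaining question is the height of the saddle point, and the calculation finds a barrier that comes to 18.4 kcal/mol above the separated molecules, in electronic energy with zero-point energy at B3LYP-D3(BJ)/def2-SVP in the gas phase. The blind forecast of 26.0 kcal/mol for the barrier in electronic energy with zero-point energy above the separated molecules at B3LYP-D3(BJ)/def2-SVP in the gas phase came out 7.6 kcal/mol too high.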